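Bonds to account for in `O=[C:6]1[CH2:7]/[C:1](=C\Cc2ccccc2)[O:2]1>>O=[C:6]=[CH2:7].C(Cc1ccccc1)=[C:1]=[O:2]`: C7-C1 breaks, C6-O2 breaks, C7-C6 rises to a double bond, and O2-C1 rises to a double bond.

The step drawn here, read from left to right, is a [2+2] cycloreversion of a 4-alkylidene beta-lactone to two ketenes.

Going through the structures for later. The reactant `O=[C:6]1[CH2:7]/[C:1](=C\Cc2ccccc2)[O:2]1` is one molecule, built on a four-membered ring of three carbons and one oxygen. Walk round that ring atom by atom. C6 is the carbonyl carbon, with its own oxygen outside the ring, joined by a double bond. C7 is a methylene carbon with two hydrogens, and it links C6 to C1. C1 carries a carbon-carbon double bond pointing out of the ring, and it is also bonded to O2. O2 is the ring oxygen, and it closes the ring back to C6.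

The side chain is all on C1. The alkene carbon attached to C1 has one hydrogen and a benzyl group, a methylene carbon with a phenyl ring on it. Two carbons therefore separate the phenyl ring from C1. C7 has hydrogens and nothing else beyond its ring bonds, and O2 has no substituent at all. C6 has just its carbonyl oxygen.

Now the bond bookkeeping. C7-C1 and C6-O2 share no atom, so breaking both cuts the ring into two pieces of two atoms each, with C6 and C7 in one and C1 and O2 in the other. Each piece keeps one of the old ring bonds, and that bond becomes a double bond in the product.

The piece with C6 and C7 is `O=[C:6]=[CH2:7]`, the parent ketene with no substituent. C7 is its methylene end, and C6 is the middle carbon, still attached to its carbonyl oxygen. The piece with C1 and O2 is `C(Cc1ccccc1)=[C:1]=[O:2]`. O2 is now the ketene oxygen and C1 the middle carbon. The carbon-carbon double bond at C1 is drawn on both sides of the arrow, and it still leads to the carbon with the hydrogen and the benzyl group. So the substituted ketene carries the whole side chain, and no hydrogen moves anywhere in the step.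

At B3LYP-D3(BJ)/def2-SVP in the gas phase: electronic energies, counted from the minimum at the reactant end of the path; a bond's progress is the share made of its change in Wiberg bond order between the path's two ends.

The barrier comes to 48.9 kcal/mol, the reaction energy to +24.7 kcal/mol.

The saddle point in numbers: C7-C1 1.67 Å (bond order 0.70) and C6-O2 2.37 Å (bond order 0.15).

At the saddle point the two breaking bonds have come 57% of their way on the mean; its class, 53 steps computed alike, has a median of 57%, with eight of ten from 54% to 62%: this step lies inside that span.

These steps split at their median reaction energy, +24.5 kcal/mol: the less uphill half has its saddle points at a median of 60%, the other half at 56%: in this class the bonds have come further at the saddle points of the less uphill steps; this step is of the more uphill half.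

Its class beside two others computed alike, in the order of their median reaction energies; each gives that median and the median of how far the bonds have come at the saddle points: a 1,5-electrocyclisation of a C-vinyl nitrile ylide, 66 steps: -42.9 kcal/mol, 25%; a 1,3-dipolar cycloaddition of a nitrile sulfide to a carbonyl group, 56 steps: -23.5 kcal/mol, 32%; this step's class, 53 steps: +24.5 kcal/mol, 57%.

Of every 100 steps of this step's class 0 have the bond in C7-C1's place further along at the saddle point, 98 the one in C6-O2's place, and in 2 the two are level or no call can be made; in this step C6-O2 is the further along.

A next step of this step's class has 5 points to allow for around the class's median: eight of ten or more of its steps keep within that. At the more reliable ωB97M-V/def2-TZVP the median reaction energy for the 1,5-electrocyclisation of a C-vinyl nitrile ylide would be about -51 kcal/mol in place of -42.9 kcal/mol. At ωB97M-V/def2-TZVP the median reaction energy for the 1,3-dipolar cycloaddition of a nitrile sulfide to a carbonyl group would be about -36 kcal/mol in place of -23.5 kcal/mol.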